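The isopropyl member is drawn as `CC(C)/[CH:7]=[CH:5]/[CH2:8][N+:1](C)(C)[O-:3]>>CC(C)[C@H:7]([CH:5]=[CH2:8])[O:3][N:1](C)C`, and the cyclopropyl member as `C[N+:1](C)([O-:3])[CH2:8]/[CH:5]=[CH:7]/C1CC1>>C[N:1](C)[O:3][C@@H:7](C1CC1)[CH:5]=[CH2:8]`. The pair shown is made of two reactions of a single class: each time, from left to right as drawn, a [2,3]-Meisenheimer rearrangement of an allylic amine oxide.

The single change between the two structures is the group on C7: an isopropyl group in the isopropyl member, and in the cyclopropyl member a cyclopropyl group, a three-membered carbon ring joined through one ring atom. On the left-hand side of each reaction stands an allylic amine oxide, neutral overall, with a formal positive charge on N1 and a formal negative charge on O3; N1 is bonded to the allylic carbon C8, and a carbon-carbon double bond joins C5 and C7. On the right-hand side stands a neutral product without formal charges, in which O3 links N1 to C7 and C8 is a methylene end. In both members the right-hand side has the new bond C7-O3, and C8-N1 is lost. C5-C8 rises to a double bond, and C7-C5 drops to a single bond. On the left-hand side the varied group stands directly on C7, an atom whose bonds change: the alkene carbon that is not bonded to C8. On the right-hand side it stands on C7 again, now a stereocentre that also bears O3 and C5.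

The structures of reactants and products were optimised once, at B3LYP-D3(BJ)/def2-SVP, and their harmonic frequencies come from that level too; the level B3LYP-D3(BJ)/def2-SVP and the gas phase are common to the four reaction energies; lower means further towards the negative; at 1.0 kcal/mol or less apart, two reaction energies are too close to call; either member's reaction energy is a difference between the reactant and the product, each at its lowest located minimum: right-hand side less left-hand side; a molecule's zero-point-corrected energy takes in, beside the electronic energy, the energy that its harmonic vibrations keep at absolute zero. In electronic energy the reaction energy of the isopropyl member is -16.3 kcal/mol and that of the cyclopropyl member -14.2 kcal/mol, so that the isopropyl member lies 2.1 kcal/mol lower. In the zero-point-corrected energy the isopropyl member shows a reaction energy of -17.1 kcal/mol, the cyclopropyl member one of -15.1 kcal/mol; the isopropyl member's reaction energy is the lower of the two, by 2.0 kcal/mol. The difference, the cyclopropyl member's reaction energy less the isopropyl member's, is what a formal exchange would cost or give: the cyclopropyl member's reaction forwards together with the isopropyl member's backwards. From electronic energy to the zero-point-corrected energy, -0.8 kcal/mol is the shift of the isopropyl member's reaction energy and -0.9 kcal/mol that of the cyclopropyl member's; the difference was +2.1 kcal/mol and becomes +2.0 kcal/mol: a change of 0.1 kcal/mol. For this class the count runs over 128 pairs, which draw on 81 reactions: by size, reaction energies shift by 0.7 kcal/mol in the median and differences change by 0.1 kcal/mol; eight in ten differences change by no more than 0.3 kcal/mol; a lower member is named in electronic energy in 81 pairs; in the zero-point-corrected energy that member stays lower in 78, gives way in none, and the call is too close in 3; this pair was itself counted for the class. In the case of one more pair from this class, take the difference in the zero-point-corrected energy to be its value in electronic energy: within 0.3 kcal/mol of that value eight times out of ten; of the 81 ranked pairs the ranking survives in 78; one reaction energy alone shifts by 0.7 kcal/mol in the median, at least double the 0.1 kcal/mol of a difference; what is measured is the change of the kind of energy, not the error of the harmonic treatment. This pair: a change of 0.1 kcal/mol in the difference, within the 0.3 kcal/mol that covers eight pairs in ten; the isopropyl member stays the lower member, in electronic energy and in the zero-point-corrected energy.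

How often such an estimate holds was counted on some computed cases of the class; for further cases it may hold less often.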